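`[CH2:3]=[NH+:1][CH2-:7].CS[C:8]#[CH:9]`

Study notes, for later me. Two bonds to make, C3-C9 and C7-C8, and none to break outright, in `[CH2:3]=[NH+:1][CH2-:7].CS[C:8]#[CH:9]>>CS[C:8]1=[CH:9][CH2:3][NH:1][CH2:7]1`.

Going through the left side atom by atom. In `[CH2:3]=[NH+:1][CH2-:7]`, C3 is a methylene end joined to N1 by a double bond, N1 carries a hydrogen and the formal positive charge, and C7 is a methylene end joined to N1 by a single bond and carrying the formal negative charge. So C3, N1 and C7 form a chain, and its two carbon ends are the atoms that take up the new bonds. In `CS[C:8]#[CH:9]`, C8 and C9 are joined by a triple bond; C8 bears the methylthio group through sulfur, and C9 bears a hydrogen.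

On the right, `CS[C:8]1=[CH:9][CH2:3][NH:1][CH2:7]1` has a ring of five atoms: N1, C3, C9, C8 and C7. Neither formal charge remains, N1 has single bonds to both neighbouring carbons and keeps its hydrogen, and the methylthio group is still on C8. Two drawn changes go with the new bonds: C3-N1 drops to a single bond, and C9-C8 drops to a double bond. C3 ends up bound to C9, the carbon with the hydrogen, and C7 to C8, the carbon with the sulfur.

The step drawn here, read from left to right, is a 1,3-dipolar cycloaddition of an azomethine ylide to an alkyne.

Three things are open for this step, and I'll ask them in turn along the path. What follows is electronic energy at B3LYP-D3(BJ)/def2-SVP in the gas phase, with each barrier counted from the complex of the two partners, wherever nothing else is named. Charges are IAO charges and bond orders are Wiberg bond orders in the IAO basis.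

Look at the pairs C3, C9 and C7, C8: 1% of the way along the stretch of the path in which the bonds change, the electronic energy at B3LYP-D3(BJ)/def2-SVP in the gas phase lies 0.7 kcal/mol above the complex of the two partners; C3-C9 measures 2.72 Å (bond order 0.10), C7-C8 measures 2.79 Å (0.08).

Where does the transition state lie? The transition state lies at 17% of the stretch of the path in which the bonds change.

How high is it? The climb comes out as a barrier of 1.2 kcal/mol in electronic energy above the complex of the two partners at B3LYP-D3(BJ)/def2-SVP in the gas phase. Beside it stands a barrier of 1.7 kcal/mol in electronic energy above the complex of the two partners at ωB97M-V/def2-TZVP//B3LYP-D3(BJ)/def2-SVP in the gas phase.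

How far have the bond changes come at the transition state? Judged by how far the bond changes have come at the transition state, 14% on average (under 40% early, over 60% late), the transition state is early; the per cent of the stretch says where it lies on the way, which is another measure. Along the path the bonds change in one stage.

Back to C3, C9, C7 and C8 at the close of the stretch: 99% of the way along the stretch of the path in which the bonds change, the electronic energy at B3LYP-D3(BJ)/def2-SVP in the gas phase lies 66.2 kcal/mol below the complex of the two partners; C3-C9 measures 1.58 Å (bond order 0.97), C7-C8 measures 1.65 Å (0.93). The point at 99% of that stretch is not the path's end: its energy stands 14.1 kcal/mol above the minimum at the product end of the path. The calculation gives a reaction energy of -80.3 kcal/mol in electronic energy between the minima at the two ends of the path at B3LYP-D3(BJ)/def2-SVP in the gas phase.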